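I start with what is drawn. The diene is `[CH2:1]=[CH:5]/[CH:6]=[CH:4]/C#N`, with a cyano group on C4 and a plain methylene end at C1. The other molecule is `[O:2]=[CH:7]C1CC1`, an aldehyde whose carbon C7 carries a cyclopropyl ring. C4-C7 forms and C1-O2 forms. C6-C5 rises to a double bond. C4-C6, C5-C1 and C7-O2 each drop to a single bond. The product is `N#C[C@@H]1C=CCO[C@@H]1C1CC1`. At the transition state the reacting atoms make a ring of six atoms, endo.

How high is the climb? The forecaster reasoned that a carbonyl group is a poor partner for a diene that bears a cyano group. It reasoned that neither molecule is polarised toward the other, so the barrier should be high for an uncatalysed thermal step. The cyclopropyl group was expected to give scant electronic help. For the reaction energy, the forecaster argued that the product gives up the conjugation between cyano group and diene. It thought that the new carbon-oxygen single bond would repay only part of the pi bond given up, so the energy released should stay moderate.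

Now I need a convention: the level is ωB97M-V/def2-TZVP//B3LYP-D3(BJ)/def2-SVP in the gas phase and the energies are given in electronic energy, unless something else is named; a barrier is counted from the separated molecules. For the saddle point I get a barrier of 27.5 kcal/mol in electronic energy above the separated molecules at ωB97M-V/def2-TZVP//B3LYP-D3(BJ)/def2-SVP in the gas phase. On the height, the blind forecast of 31.0 kcal/mol for the barrier in electronic energy above the separated molecules at ωB97M-V/def2-TZVP//B3LYP-D3(BJ)/def2-SVP in the gas phase was 3.5 kcal/mol too high. Across the whole step the calculation finds a reaction energy of -21.5 kcal/mol in electronic energy between the separate, relaxed molecules of the two sides at ωB97M-V/def2-TZVP//B3LYP-D3(BJ)/def2-SVP in the gas phase. The blind forecast of -17.0 kcal/mol for the reaction energy in electronic energy between the separate, relaxed molecules of the two sides at ωB97M-V/def2-TZVP//B3LYP-D3(BJ)/def2-SVP in the gas phase was 4.5 kcal/mol too high.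

Next I change the kind of energy, one at a time. With vibrations included, going from electronic energy to electronic energy with zero-point energy at B3LYP-D3(BJ)/def2-SVP in the gas phase raises the barrier, counted from the separated molecules, by 2.0 kcal/mol. One further, going from electronic energy to enthalpy at B3LYP-D3(BJ)/def2-SVP in the gas phase moves the barrier, counted from the separated molecules, by 1.0 kcal/mol, which counts as about the same. Then the free energy: going from electronic energy to free energy (harmonic, 1 atm) at B3LYP-D3(BJ)/def2-SVP in the gas phase raises the barrier, counted from the separated molecules, by 15.4 kcal/mol. The treatment after Grimme lets each vibration's entropy lie between that of a harmonic oscillator and that of a free rotor, closer to the rotor the softer the vibration, while zero-point energy and enthalpy stay harmonic. With that treatment and the other standard state I arrive at a barrier of 41.4 kcal/mol in free energy (low modes after Grimme, 1 M) above the separated molecules at ωB97M-V/def2-TZVP//B3LYP-D3(BJ)/def2-SVP in the gas phase.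

Last, I move the starting point of the count. From the complex the same saddle point has a barrier of 30.8 kcal/mol in electronic energy above the complex of the two partners at ωB97M-V/def2-TZVP//B3LYP-D3(BJ)/def2-SVP in the gas phase.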